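The reactant side holds a furan ring bearing a bromine atom at a carbon one removed from the ring oxygen, and an aldehyde whose carbonyl carbon carries a cyclopropyl group: `Br[c:3]1[cH:4][cH:6]o[cH:7]1.C1CC1[CH:5]=[O:8]>>Br[C:3]1=[CH:4][C@H:6]2O[C@@H:7]1[O:8][C@@H:5]2C1CC1`. In the drawing two bonds form, C6-C5 and C7-O8, and they close an oxygen-bridged bicycle through a ring of six reacting atoms in the exo arrangement. In the calculation, at the reactant end of the path the two partners lie side by side in one complex.

In the order reactant end of the path, transition state, product end, the bonds that change have these Wiberg orders (IAO basis, at B3LYP-D3(BJ)/def2-SVP): C6-C5 0.01, 0.57, 0.94; C7-O8 0.01, 0.39, 0.93; C4-C3 1.24, 1.57, 1.85; C6-C4 1.63, 1.20, 0.99; C3-C7 1.59, 1.21, 0.95; C5-O8 1.89, 1.34, 0.94.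

C6 is the unsubstituted furan carbon beside the ring oxygen, and C5 is the aldehyde carbon that carries the cyclopropyl group; C7 is the other furan carbon beside the ring oxygen, the neighbour of the brominated C3, and O8 is the carbonyl oxygen. For these two new links the computed orders show that among the bonds that form or break the one furthest along at the transition state is C6-C5, which forms, at 60% of its change in bond order; the one least far along is C7-O8, which forms, at 42%.

In e, and once more in the order reactant end of the path, transition state, product end, the labelled atoms bear these IAO charges, at B3LYP-D3(BJ)/def2-SVP: C6 0.01, 0.03, 0.07; C4 -0.21, -0.15, -0.17; C3 -0.12, -0.11, -0.10; C7 0.03, 0.18, 0.26; C5 0.27, 0.14, 0.08; O8 -0.39, -0.47, -0.41.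

At the carbonyl carbon, bonded to O8 on one side and to the cyclopropyl ring on the other, the largest shift toward negative charge among the labelled atoms on the way to the transition state is C5's: 0.13 e. At the furan carbon that lies between the ring oxygen and the brominated carbon, among the labelled atoms C7 has become more positive by 0.15 e on the way to the transition state, more than any other. Most of the shift in charge on the labelled atoms is done by the transition state.

Reactant end of the path, transition state, product end: in that order, the sum of the Wiberg orders of the changing bonds that end at one atom: C5 (C6-C5 and C5-O8): 1.90, 1.91, 1.88, all three within 0.10 of each other; C7 (C7-O8 and C3-C7): 1.60, 1.60, 1.88, the transition state's neither the lowest nor the highest of the three by as much as 0.10.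

For the passage of the bromofuran and the cyclopropyl aldehyde through this exo transition state the calculation gives a barrier in electronic energy above the separated molecules at ωB97M-V/def2-TZVP//B3LYP-D3(BJ)/def2-SVP in the gas phase that comes to 28.2 kcal/mol.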